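`O=c1o[cH:4][cH:6][cH:1][cH:8]1.CO[CH:3]=[CH2:9]>>CO[C@H:3]1[C@@H:8]2C(=O)O[C@@H:4]([CH:6]=[CH:1]2)[CH2:9]1`

`O=c1o[cH:4][cH:6][cH:1][cH:8]1.C1CC1[CH:3]=[CH2:9]>>O=C1O[C@@H:4]2[CH:6]=[CH:1][C@H:8]1[C@@H:3](C1CC1)[CH2:9]2`

The two reactions shown share their class: either one, taken from left to right as drawn, is a Diels-Alder reaction of a 2-pyrone with an alkene.

One group is all that differs between the two drawings: the methoxy member carries a methoxy group on C3, where the cyclopropyl member carries a cyclopropyl group. The methoxy member attaches its group through oxygen, the cyclopropyl member through a carbon of its three-membered ring. On the left-hand side of each reaction stand two molecules: the same pyrone in both, and an alkene with its double bond between C3 and C9. On the right-hand side stands one molecule, a bridged bicycle: a six-membered carbon ring with the ester group spanning it. The right-hand side has two bonds that the left-hand side lacks, the same two in both members: C8-C3 joins the substituted alkene carbon to the pyrone carbon next to the carbonyl, and C4-C9 joins the methylene end to the pyrone carbon next to the ring oxygen. No link between atoms is cut. What is gone is double bonds: C3-C9 drops to a single bond, as do C8-C1 and C6-C4, while C1-C6 rises to a double bond. The changed group sits directly on C3 on both sides, so it stands on an atom whose bonds change: an alkene carbon on the left-hand side, a ring carbon bonded to C8 and C9 on the right-hand side.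

Neither the kind of energy nor the medium changes: each number is an electronic reaction energy in the gas phase; either member's reaction energy is a difference between the separate, relaxed molecules of the two sides: right-hand side less left-hand side; lower means further towards the negative; at 1.0 kcal/mol or less apart, two reaction energies are too close to call; the same structures, those optimised at B3LYP-D3(BJ)/def2-SVP, are used at both levels.

The methoxy member's reaction energy at B3LYP-D3(BJ)/def2-SVP amounts to -22.2 kcal/mol, the cyclopropyl member's to -25.6 kcal/mol; the cyclopropyl member's reaction energy is the lower of the two, by 3.4 kcal/mol.

At B3LYP-D3(BJ)/def2-TZVP the methoxy member shows a reaction energy of -16.1 kcal/mol, the cyclopropyl member one of -19.3 kcal/mol; the two differ by 3.2 kcal/mol, with the cyclopropyl member the lower.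

Subtracting the methoxy member's reaction energy from the cyclopropyl member's gives the energy of a formal exchange: the cyclopropyl member's reaction forwards, the methoxy member's backwards.

The methoxy member's reaction energy shifts by +6.1 kcal/mol between B3LYP-D3(BJ)/def2-SVP and B3LYP-D3(BJ)/def2-TZVP; the cyclopropyl member's shifts by +6.3 kcal/mol; the difference was -3.4 kcal/mol and becomes -3.2 kcal/mol: a change of 0.2 kcal/mol.

For 168 counted pairs from 123 reactions of the class, by size, reaction energies shift by 6.5 kcal/mol in the median and differences change by 0.4 kcal/mol; eight in ten differences change by no more than 0.8 kcal/mol; of 118 pairs with a lower member at B3LYP-D3(BJ)/def2-SVP, that member is still the lower at B3LYP-D3(BJ)/def2-TZVP in 109, the other one in none, and the call is too close in 9; this pair was itself counted for the class.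

On a further pair from this class, the difference at B3LYP-D3(BJ)/def2-SVP serves as the estimate at B3LYP-D3(BJ)/def2-TZVP, to within 0.8 kcal/mol eight times out of ten; the lower member stays the lower in 109 of 118 pairs that can be ranked; a difference changes by 0.4 kcal/mol in the median, a reaction energy on its own shifts by 6.5 kcal/mol: at least twice as much; whether either level is right in itself, these counts do not say.

This pair: a change of 0.2 kcal/mol in the difference, within the 0.8 kcal/mol that covers eight pairs in ten; and the cyclopropyl member keeps the lower reaction energy from B3LYP-D3(BJ)/def2-SVP to B3LYP-D3(BJ)/def2-TZVP.

How often such an estimate holds was counted on some computed cases of the class; for further cases it may hold less often.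

The reaction energies are better taken from ωB97M-V/def2-TZVP, which on the same geometries gives -27.2 kcal/mol for the methoxy member and -30.7 kcal/mol for the cyclopropyl member.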